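`CO[C@H:8]1[C:9](=O)[CH:1]=[C:2]1c1ccc(C)cc1`

The ring of the reactant has four atoms: C8, C9, C1 and C2. C8 is the saturated ring carbon, and it bears a methoxy group and one hydrogen. C9 is its neighbour and bears the carbonyl oxygen. C1 bears one hydrogen and is joined to C2 by the ring's double bond. C2 bears a para-tolyl group and is joined to C8. The two ends of the C9-C8 bond carry the methoxy group and the carbonyl oxygen, and the aryl group stands on the neighbour of C8. Drawn with its labels, the step is `CO[C@H:8]1[C:9](=O)[CH:1]=[C:2]1c1ccc(C)cc1>>CO/[CH:8]=[C:2](/c1ccc(C)cc1)[CH:1]=[C:9]=O`.

As drawn, from left to right, this step is an electrocyclic ring opening of a cyclobutenone to a vinylketene.

What must change in the bonds? On the right of the arrow the ring is gone, and C9 stands between C1 and the oxygen as the central carbon of the ketene. C9-C8 breaks. C9-C1 rises to a double bond, C2-C8 rises to a double bond, and C1-C2 drops to a single bond. One bond breaks and no bond forms; the other three only change their order. C8 keeps the methoxy group and its hydrogen, and C2 keeps the tolyl group.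

How many stages should the path have? The forecaster reasoned that the pi system would reorganise in concert with the breaking bond. It expected one transition state and no intermediate, a path of a single stage.

How high should the barrier be? The forecaster reasoned from the opening of a cyclobutenone without substituents. The methoxy group on C8 should feed electron density into the breaking bond and so should lower the barrier. The aryl group on C2 should spread the transition state over a longer conjugated system, and that should lower the barrier again. The forecaster argued that both effects should be subtracted from the barrier of the parent ring.

Where on the path should the transition state stand? The forecaster assumed that reactant and product would lie close in energy and that the bond reorganisation would be smoothly spread. It concluded that the transition state should be central.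

What does the calculation find along the path, from the reactant end onward? For the energies, unless something else is named, an energy here is an electronic energy at B3LYP-D3(BJ)/def2-SVP in the gas phase, and a barrier is counted from the minimum at the reactant end of the path. For the bonds, charges are IAO charges and bond orders are Wiberg bond orders in the IAO basis.

The bond to watch is C9-C8, the one that breaks. The first place to look at is the ring near the reactant end. 1% into the stretch of the path in which the bonds change, the electronic energy at B3LYP-D3(BJ)/def2-SVP in the gas phase stands at 14.0 kcal/mol above the minimum at the reactant end of the path; C9-C8 is 1.67 Å long (bond order 0.83).

Where does the top of the climb lie, and how does C9-C8 look there? The transition state lies at 51% of the stretch of the path in which the bonds change. 51% into the stretch of the path in which the bonds change, the electronic energy at B3LYP-D3(BJ)/def2-SVP in the gas phase stands at 33.4 kcal/mol above the minimum at the reactant end of the path; C9-C8 is 2.12 Å long (bond order 0.40). At 51% of that stretch the path is not yet at its end: the energy there lies 30.4 kcal/mol above the minimum at the product end of the path. The step carries a reaction energy of 3.0 kcal/mol in electronic energy between the minima at the two ends of the path at B3LYP-D3(BJ)/def2-SVP in the gas phase.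

How high is that climb? The calculation gives a barrier of 33.4 kcal/mol in electronic energy above the minimum at the reactant end of the path at B3LYP-D3(BJ)/def2-SVP in the gas phase. Beside it stands a barrier of 37.5 kcal/mol in electronic energy above the minimum at the reactant end of the path at ωB97M-V/def2-TZVP//B3LYP-D3(BJ)/def2-SVP in the gas phase. The blind forecast of 26.0 kcal/mol for the barrier in electronic energy above the minimum at the reactant end of the path at B3LYP-D3(BJ)/def2-SVP in the gas phase came out 7.4 kcal/mol too low.

And the place of the saddle point on the path? The blind forecast that the transition state would be central holds: judged by how far the bond changes have come, the transition state is central. As to the number of stages, the forecast that the path would run in one stage holds: the path has a single stage.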